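`N[O:9][C:6](=O)[O:7][C:4](N)=O`

Two carbonyl carbons, C4 and C6, share the bridging oxygen O7 in the reactant; C4 carries an amino group, and C6 carries O9, an oxygen that bears an amino group of its own: `N[O:9][C:6](=O)[O:7][C:4](N)=O>>O=[C:6]=[O:7].N[O:9][C:4](N)=O`. The steps of one class all share one pattern of changing bonds between the same elements; in this step a carbon-oxygen bond forms, two carbon-oxygen bonds break and a carbon-oxygen single bond becomes a double bond; the members are steps that start from one molecule, taken from two public data sets and computed anew. The sorting looks at the changing bonds and at which of them share an atom, at nothing beyond in the molecule; the members hold up to 10 non-hydrogen atoms.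

Which atoms react, and what stands on each of them? The four reacting atoms are C4, C6, O7 and O9. C4 is bonded to O7, to its amino nitrogen and to its carbonyl oxygen. C6 is bonded to O7, to O9 and to its carbonyl oxygen, which gives it three oxygen neighbours and no nitrogen. Neither carbon bears hydrogen. O7 has two carbon neighbours, whereas O9 has one carbon and one nitrogen.

What changes between these atoms? O9 changes carbons: C6-O9 breaks, and C4-O9 forms as a new bond. O7 parts from C4: C4-O7 breaks, and C6-O7 rises to a double bond. At the saddle point the reacting atoms form a ring of four atoms.

Which molecules does the step give? One is carbon dioxide, `O=[C:6]=[O:7]`, the unit around C6. The other is `N[O:9][C:4](N)=O`, in which C4 bears O9 in place of O7. One of its amino groups stands on carbon, the other on oxygen.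

One level throughout, B3LYP-D3(BJ)/def2-SVP, geometries and harmonic frequencies included; 298.15 K, an ideal gas at 1 atm; in this class one molecule passes through the saddle point; each barrier is taken from the minimum at the reactant end of the path. From electronic to Gibbs free energy a barrier adds three changes: zero-point energy, thermal enthalpy, and entropy times minus the temperature. A correction of -0.9 kcal/mol leads from this step's barrier of 36.8 kcal/mol in electronic energy to 35.9 kcal/mol in free energy. 110 steps of the class are counted: their median correction is -2.1 kcal/mol, and four of five run from -3.4 kcal/mol to -0.9 kcal/mol; this step's correction lies at the upper end of that range. The rule to carry over: electronic barrier less 2.1 kcal/mol gives the barrier in free energy, within 1.3 kcal/mol for at least four in five counted steps. 36.8 kcal/mol less 2.1 kcal/mol leaves 34.7 kcal/mol; computed: 35.9 kcal/mol; the gap, 1.2 kcal/mol, lies inside the margin.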